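The step as drawn runs `[CH:7]#[N+:4][CH2-:2].FC[C:8]#[CH:1]>>FC[C:8]1=[CH:1][CH:7]=[N:4][CH2:2]1`. As drawn, from left to right, this step is a 1,3-dipolar cycloaddition of a nitrile ylide to an alkyne. The ylide `[CH:7]#[N+:4][CH2-:2]` is a chain of three atoms: C7 bears one hydrogen and is triply bonded to N4, N4 carries the positive charge, and C2 is a methylene end with the negative charge. The alkyne `[CH:1]#[C:8]CF` has one hydrogen on its terminal carbon C1, and its inner carbon C8 bears a fluoromethyl group, with the fluorine on the carbon next to C8. Two bonds form: C7-C1 joins the hydrogen-bearing end of the ylide to the terminal alkyne carbon, and C2-C8 joins the methylene end to the substituted alkyne carbon. C1-C8, the triple bond of the alkyne, is a double bond in the product, and the carbon-nitrogen triple bond of the ylide is a double bond there too. The product `FC[C:8]1=[CH:1][CH:7]=[N:4][CH2:2]1` is a neutral five-membered ring with N4 as its one nitrogen, and C2 is now a ring methylene between N4 and C8. B3LYP-D3(BJ)/def2-SVP for energies, geometries and harmonic frequencies alike, ideal gases at 298.15 K and 1 atm each; in this class two molecules meet at the saddle point, and barriers count from the separated molecules. From electronic to Gibbs free energy a barrier adds three changes: zero-point energy, thermal enthalpy, and entropy times minus the temperature. This step's barrier goes from 4.1 kcal/mol in electronic energy to 16.3 kcal/mol in free energy: by +12.2 kcal/mol. Taken alone the entropy term amounts to +11.6 kcal/mol; joining two freely moving molecules into one unit at the saddle point trades translation and rotation for vibration. 167 steps of the class are counted: their median correction is +12.6 kcal/mol, and four of five run from +11.6 kcal/mol to +13.7 kcal/mol; this step's correction lies inside that range. On a further step of the class add 12.6 kcal/mol to the electronic barrier and keep a margin of 1.1 kcal/mol: that held in at least four of five counted steps. Tried on this step: 4.1 kcal/mol and 12.6 kcal/mol add up to 16.7 kcal/mol; the calculation gives 16.3 kcal/mol: 0.4 kcal/mol off, inside the margin.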